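I start with what the forecaster could see. It had the two structures, the list of bonds that change, the method and the medium. It had no number from the calculation. So I do what it did, and read the drawing.

The reactant is `Clc1ccccc1[CH2:4]/[CH:6]=[CH:8]\[CH:2]=[CH2:7]`. C4 is the carbon next to the chlorinated ring. It carries H4. From C4 the chain runs to C6, C8, C2 and ends at C7, a terminal methylene. The product is `Clc1ccccc1/[CH:4]=[CH:6]\[CH:8]=[CH:2]/[CH3:7]`. The former H4 now sits on C7, which has become a methyl group. So H4-C4 breaks and H4-C7 forms. C4-C6 rises to a double bond and C6-C8 drops to a single bond. C8-C2 rises to a double bond and C2-C7 drops to a single bond. One hydrogen moves from one end of a five-carbon chain to the other.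

Now the forecaster's reasoning. The forecaster pictured H4 shared between C4 and C7 while the chain between them delocalises. It reasoned that the bond to be broken is benzylic and should be weaker than an ordinary allylic one. It thought the aryl group could spread the radical-like character growing at C4, and that this should bring the barrier below that of the unsubstituted parent. The forecaster argued that the cyclic arrangement costs entropy and that the diene would have to leave its better conformation, so the free-energy barrier should be pushed up again. The forecaster judged the conjugated product to be the more stable side. From that it expected H4-C4 to be stretched less than H4-C7 is compressed, with both lengths expected in the range of a shared hydrogen. The position of the transition state was guessed as central.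

I turn to the calculation, geometry first. At the start I have H4-C4 measuring 1.10 Å at the reactant end of the path. The optimised saddle point shows H4-C4 measuring 1.45 Å at the transition state. On this breaking bond: the forecast of 1.38 Å for H4-C4 was 0.07 Å too short, which counts as a hit. Next the other side of the hydrogen. There I find H4-C7 measuring 1.44 Å. The forecast of 1.48 Å for H4-C7 was 0.04 Å too long, which counts as a hit.

Then the question of how far the bonds have come. A convention is needed: the charges are IAO charges and the bond orders are of Wiberg's kind, in the IAO basis, at B3LYP-D3(BJ)/def2-SVP. The hydrogen carries an H4-C4 bond order of 0.45 at the transition state and an H4-C7 bond order of 0.46. As a measure of progress, the two forming and breaking bonds have made 50% of their change in bond order on average. Where the saddle point lies along the path is now decided: the blind forecast that the transition state would be central holds: this is a central transition state.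

What remains is the height. Before any energy, the terms: energies are given in free energy (low modes after Grimme, 1 M) at ωB97M-V/def2-TZVP//B3LYP-D3(BJ)/def2-SVP in the gas phase, unless something else is named, and a barrier is counted from the reactant at its lowest located minimum. The climb comes out as a barrier of 35.4 kcal/mol in free energy (low modes after Grimme, 1 M) above the reactant at its lowest located minimum at ωB97M-V/def2-TZVP//B3LYP-D3(BJ)/def2-SVP in the gas phase. For that height, the blind forecast of 32.0 kcal/mol for the barrier in free energy (low modes after Grimme, 1 M) above the reactant at its lowest located minimum at ωB97M-V/def2-TZVP//B3LYP-D3(BJ)/def2-SVP in the gas phase was 3.4 kcal/mol too low.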